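At the reactant end of the path, before any bond has started to change, two molecules keep the bonds they are drawn with. The step as drawn is `COC(=O)C[N+:3](=[CH2:5])[O-:6].O=C1OC[CH:4]=[CH:1]1>>COC(=O)C[N:3]1[CH2:5][C@H:1]2C(=O)OC[C@H:4]2[O:6]1`. As drawn, from left to right, this step is a 1,3-dipolar cycloaddition of a nitrone to an alkene.

The nitrone is `[CH2:5]=[N+:3]([O-:6])CC(=O)OC`. Its reacting unit is a chain of three atoms: the methylene carbon C5, the nitrogen N3 and the oxygen O6. C5 is joined to N3 by a double bond, and N3 is joined to O6 by a single bond. The drawing places a formal positive charge on N3 and a formal negative charge on O6. C5 bears two hydrogens and no other substituent. As its third group, N3 carries a methylene that links it to a methyl ester, and the carbonyl carbon of that ester stands two bonds from N3.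

The alkene is `O=C1[CH:1]=[CH:4]CO1`, a five-membered unsaturated lactone in which C1 and C4 are the two carbons of the double bond, each with one hydrogen. The two ends differ in their neighbours. C1 is bonded directly to the lactone carbonyl carbon, whereas C4 is bonded to the ring methylene, which in turn carries the ring oxygen. Both substituents of the double bond are tied into the same ring.

Two bonds form in this step. C5-C1 joins the methylene end of the nitrone to the alkene carbon beside the carbonyl, and O6-C4 joins the nitrone oxygen to the alkene carbon beside the ring methylene. C5-N3 drops to a single bond, and C1-C4 drops to a single bond. Neither formal charge remains in the drawn product.

That product is `COC(=O)C[N:3]1[CH2:5][C@H:1]2C(=O)OC[C@H:4]2[O:6]1`. It holds a new ring that runs through N3, C5, C1, C4 and O6, and this ring shares C1-C4 with the lactone. The methylene with the ester stays on N3, and C5 is now a ring methylene between N3 and C1. C1 and C4 are drawn there as stereocentres, each with its one hydrogen.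

At the transition state the reacting atoms form a ring of five atoms, and the approach is endo.

A bond's progress is the share made of its change in Wiberg bond order from end to end of the path; the energies, electronic, in the gas phase, at B3LYP-D3(BJ)/def2-SVP, count from the complex of the two partners. 13.2 kcal/mol is the barrier, -20.6 kcal/mol the reaction energy. The saddle point has C5-C1 at 2.20 Å (bond order 0.37) and O6-C4 at 1.96 Å (bond order 0.43). At the saddle point the two forming bonds have come 41% of their way on the mean; its class, 415 steps computed alike, has a median of 39%, with eight of ten from 30% to 42%: this step lies at the upper edge of that span, within a point of its end. These steps split at their median reaction energy, -20.9 kcal/mol: the more downhill half has its saddle points at a median of 37%, the other half at 41%: in this class the bonds have come less far at the saddle points of the more downhill steps; this step is of the less downhill half. Its class beside two others computed alike, in the order of their median reaction energies; each gives that median and the median of how far the bonds have come at the saddle points: a Diels-Alder reaction with an alkyne as the dienophile, 78 steps: -54.9 kcal/mol, 29%; this step's class, 415 steps: -20.9 kcal/mol, 39%; a loss of carbon monoxide from a furan-2,3-dione to an alpha-oxoketene, 158 steps: +18.8 kcal/mol, 69%. Eight of ten or more of the steps of this step's class keep within 9 points of its median; allow for as much on a next step of the class; less far the more downhill that next step is.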